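Both members are four-membered lactones, and the ring atoms are the reacting atoms. In `C[C@@H:1]1[C:3](=O)[O:4][CH2:2]1` a methyl group stands on C1; in `N[C@@H:1]1[C:3](=O)[O:4][CH2:2]1` an amino group takes its place, and nothing else is changed. C1 is joined in the ring to C2 and to C3, C3 carries the carbonyl oxygen, and O4 links C3 to C2. The methyl member reacts as `C[C@@H:1]1[C:3](=O)[O:4][CH2:2]1>>C[CH:1]=[C:3]=O.[O:4]=[CH2:2]`. C1-C2 breaks and O4-C3 breaks, and the ring falls into a ketene built on C1 and C3 and a carbonyl compound built on C2 and O4. The varied group therefore sits directly on an atom that gives up a bond.

From the structures one would expect the nitrogen lone pair to feed electron density into the double bond developing between C1 and C3. The forecaster reasoned that a methyl group could offer nothing of the kind. It reasoned further that the lone pair should weaken C1-C2 already in the reactant. The forecaster argued that the same donation should stabilise the ketene product (a mistaken premise, since lone-pair donors destabilise a ketene), and that this supposed stabilisation would carry over into the saddle point. The margin was expected to be clear yet limited, since the donation would act on a double bond still developing.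

For the energies a convention is needed: barriers are counted from the minimum at the reactant end of the path; unless something else is named they are given in electronic energy, in the gas phase, at ωB97M-V/def2-TZVP//B3LYP-D3(BJ)/def2-SVP. On the direction of the effect, the blind forecast that the amino member would have the lower barrier holds: the barrier in electronic energy above the minimum at the reactant end of the path at ωB97M-V/def2-TZVP//B3LYP-D3(BJ)/def2-SVP in the gas phase for the methyl member, 60.7 kcal/mol, is higher than that for the amino member, 58.7 kcal/mol. According to the calculation, the barrier in electronic energy above the minimum at the reactant end of the path at ωB97M-V/def2-TZVP//B3LYP-D3(BJ)/def2-SVP in the gas phase of the amino member lies 2.0 kcal/mol below that of the methyl member. On the size of the effect, the blind forecast of 4.0 kcal/mol for the gap by which the amino member would lie below the other, both barriers taken in electronic energy above the minimum at the reactant end of the path at ωB97M-V/def2-TZVP//B3LYP-D3(BJ)/def2-SVP in the gas phase, came out 2.0 kcal/mol too large, which counts as a hit.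

The transition states come next, and here by bond order is meant the Wiberg bond order in the IAO basis, by charge the IAO charge, at B3LYP-D3(BJ)/def2-SVP. In the calculation, the transition state is late in both members. For the methyl member the two breaking bonds can be set against each other: at the transition state of the methyl member, C1-C2 and O4-C3 are about equally far along. Across the pair, the mean share of their change in bond order that the two breaking bonds have made at the transition state of the amino member, 72%, is larger than that at the transition state of the methyl member, 65%. As to how evenly the bonds change, the synchronicity at the transition state of the amino member, 0.89, is smaller than that at the transition state of the methyl member, 0.97.

The charges are taken from the substituted atom outward. The calculation finds that the charge on C1 at the transition state of the amino member, -0.20 e, is more positive than that at the transition state of the methyl member, -0.28 e. On the carbonyl carbon next to it, the charge on C3 at the transition state of the methyl member, 0.45 e, is more positive than that at the transition state of the amino member, 0.38 e. On the methylene carbon of the departing fragment, the charge on C2 at the transition state of the methyl member, 0.09 e, is more positive than that at the transition state of the amino member, 0.06 e.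

Where the step ends is a separate matter: the calculation finds that the reaction energy in electronic energy between the minima at the two ends of the path at ωB97M-V/def2-TZVP//B3LYP-D3(BJ)/def2-SVP in the gas phase for the amino member, 39.8 kcal/mol, is higher than that for the methyl member, 34.5 kcal/mol. At this level, and counted from the reactant, the forecast that the amino group would stabilise the ketene product does not hold.

Which charge on the ring oxygen goes with which barrier in this pair?

In this pair the lower barrier in electronic energy above the minimum at the reactant end of the path at ωB97M-V/def2-TZVP//B3LYP-D3(BJ)/def2-SVP in the gas phase goes with the less negative charge on O4 at the transition state.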